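Start with what you can read off the drawing, the groups on and next to the atoms that react: `FC(F)[C:6]#[N+:4][S-:8].C/[CH:3]=[N:7]/c1ccccc1>>C[C@H:3]1[C:6](C(F)F)=[N:4][S:8][N:7]1c1ccccc1`. Which groups do you see? C6 carries a difluoromethyl group, and its other neighbour is N4, which bears a formal plus charge and is joined to S8, which bears a formal minus charge. C3 carries a methyl group and a hydrogen, and N7 carries a phenyl ring. As drawn, from left to right, this step is a 1,3-dipolar cycloaddition of a nitrile sulfide to an imine. This way round is one of two ways in which these two partners could add; calculation alone does not settle which way such partners take in an experiment. What are the molecules on each side? On the left you have the nitrile sulfide, `FC(F)[C:6]#[N+:4][S-:8]`, and the imine, `C/[CH:3]=[N:7]/c1ccccc1`, whose C3 and N7 are joined by a double bond. On the right you have one molecule, `C[C@H:3]1[C:6](C(F)F)=[N:4][S:8][N:7]1c1ccccc1`, and it holds a five-membered ring. Which bonds are new? Two bonds form: C6-C3 joins the nitrile carbon to the imine carbon, and S8-N7 joins the sulfur of the nitrile sulfide to the imine nitrogen. Which bonds are gone? No atom leaves either partner, and no bond breaks. C3-N7 drops to a single bond. C6-N4 is drawn triple on the left and double on the right. What becomes of the formal charges on N4 and S8? The product is drawn with neither of them. S8 ends a chain on the left, and on the right it stands between two nitrogens, N4 and N7. C3 is drawn as a stereocentre in the product. The energies are electronic, in the gas phase; one set of geometries, optimised at B3LYP-D3(BJ)/def2-SVP, serves both levels; a reaction energy is the difference between the separate, relaxed molecules of the two sides. At B3LYP-D3(BJ)/def2-SVP this step's reaction energy is -35.3 kcal/mol; at ωB97M-V/def2-TZVP it is -44.0 kcal/mol; that is a shift of -8.7 kcal/mol. Among the 69 steps counted for this class, the shift has its median at -5.4 kcal/mol; -6.8 kcal/mol to -4.4 kcal/mol holds eight of ten; this step is not among those counted; it lies under that span. As to a further step of the class, take 5.4 kcal/mol off the value at B3LYP-D3(BJ)/def2-SVP, and the result estimates that step's reaction energy at ωB97M-V/def2-TZVP, give or take 1.4 kcal/mol, that span's farthest reach from its median; what the margin covers is the shift's spread among the counted steps, not the error of either level. Worked on this step, -35.3 kcal/mol less 5.4 kcal/mol makes -40.7 kcal/mol; the calculation at ωB97M-V/def2-TZVP has -44.0 kcal/mol; the two values lie 3.3 kcal/mol apart, outside the margin.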